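The forecaster looked at `C[N+:7](=[CH2:4])[N-:3]C(=O)C(F)(F)F.FC(F)(F)OC[C:2]#[CH:8]>>C[N:7]1[CH2:4][C:2](COC(F)(F)F)=[CH:8][N:3]1C(=O)C(F)(F)F` and thought at once of N3, N7 and C4 as one three-atom unit that would close onto the two carbons of the triple bond. The step drawn here, read from left to right, is a 1,3-dipolar cycloaddition of an azomethine imine to an alkyne. Partner A is `[CH2:4]=[N+:7](C)[N-:3]C(=O)C(F)(F)F`, which bears N3, C4 and N7, and partner B is `[CH:8]#[C:2]COC(F)(F)F`, which bears C2 and C8.

What can the drawing settle by itself? N3 carries the trifluoroacetyl group and the formal negative charge. N7 carries the methyl group and the formal positive charge, and it is doubly bonded to C4, a methylene end. In partner B, C2 bears the trifluoromethoxymethyl group and C8 is the terminal carbon with its hydrogen. Two bonds form, C4-C2 and N3-C8. C4-N7 drops to a single bond, and the triple bond C2-C8 is drawn double on the right-hand side. The product as drawn holds a five-membered ring.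

What might someone with only these structures say about the saddle point? The forecaster reasoned that the trifluoroacetyl group should pull electron density out of N3 and leave it a weak nucleophile. It expected N3-C8 to be the longer of the two contacts. It thought of C4 as the electrophilic end of the unit and of C2 as the carbon best able to take up that bonding, and it expected C4-C2 to be the shorter contact. The forecaster pictured both partners still distant from their product geometry, and it judged the transition state to be neither early nor late but central. On the barrier, the forecaster reasoned that the acyl group should make partner A reactive. It thought that partner B would bring no strong activating group to the encounter.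

How many stages does the path have? The path runs in one stage, and the saddle point on it has a single imaginary frequency of 325i cm-1. How does the motion in that mode divide between the two new bonds? Of the stretching of the two forming bonds in the imaginary mode, C4-C2 makes up 74%, and of the stretching of the two forming bonds in the imaginary mode, N3-C8 makes up 26%.

How high is that saddle point? A height needs a convention. The level is ωB97M-V/def2-TZVP//B3LYP-D3(BJ)/def2-SVP in the gas phase, the energies are given in electronic energy and a barrier is counted from the separated molecules, unless something else is named. A careful reader also wants to see how much the height depends on the method. The barrier in electronic energy above the separated molecules in the gas phase, always with the saddle point and the minima on both sides as optimised at B3LYP-D3(BJ)/def2-SVP, comes to 2.9 kcal/mol at B3LYP-D3(BJ)/def2-SVP, 8.6 kcal/mol at B3LYP-D3(BJ)/def2-TZVP, 2.3 kcal/mol at PBE0-D3(BJ)/def2-SVP, 11.1 kcal/mol at ωB97X-D/def2-TZVP and 9.6 kcal/mol at ωB97M-V/def2-TZVP. The blind forecast of 14.0 kcal/mol for the barrier in electronic energy above the separated molecules at ωB97M-V/def2-TZVP//B3LYP-D3(BJ)/def2-SVP in the gas phase proved 4.4 kcal/mol too high.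

How much energy does the whole step give back? The calculation assigns the step a -61.6 kcal/mol reaction energy between the separate, relaxed molecules of the two sides, in electronic energy at ωB97M-V/def2-TZVP//B3LYP-D3(BJ)/def2-SVP in the gas phase.

What makes up the climb to the saddle point? Each partner has to take on its saddle-point shape, and that shape has a price. The electronic distortion energy of partner A at B3LYP-D3(BJ)/def2-SVP in the gas phase, 12.2 kcal/mol, is larger than that of partner B, 9.8 kcal/mol. Set against that price stands an electronic interaction energy of -19.0 kcal/mol between the two distorted partners at the transition state at B3LYP-D3(BJ)/def2-SVP in the gas phase.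

Which orbitals are in play? Partner A brings the HOMO of partner A at -6.7 eV at B3LYP-D3(BJ)/def2-SVP and the LUMO of partner A at -2.4 eV at B3LYP-D3(BJ)/def2-SVP. Partner B brings the HOMO of partner B at -8.0 eV at B3LYP-D3(BJ)/def2-SVP and the LUMO of partner B at 0.0 eV at B3LYP-D3(BJ)/def2-SVP. The gap from the HOMO of partner A to the LUMO of partner B at B3LYP-D3(BJ)/def2-SVP, 6.8 eV, is larger than the gap from the HOMO of partner B to the LUMO of partner A at B3LYP-D3(BJ)/def2-SVP, 5.6 eV.

Now the geometry of the saddle point, one contact at a time. The optimised structure has a C4-C2 distance of 2.28 Å at the transition state. The forecast of 2.22 Å for C4-C2 proved 0.06 Å too short, which counts as a hit. On the nitrogen side the calculation gives an N3-C8 distance of 2.23 Å. The forecast of 2.40 Å for N3-C8 proved 0.17 Å too long. The path ends with a C4-C2 distance of 1.51 Å at the product end of the path and an N3-C8 distance of 1.40 Å.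

How much of each bond exists at the saddle point? A length alone leaves that open. Charges are IAO charges and bond orders are Wiberg bond orders in the IAO basis, at B3LYP-D3(BJ)/def2-SVP. The two new bonds stand at C4-C2 with a bond order of 0.28 at the transition state and N3-C8 with a bond order of 0.27. The old bonds show C4-N7 with a bond order of 1.47 and C2-C8 with a bond order of 2.52. Does charge cross between the partners? Partner A has given up 0.05 e of charge at the transition state, and partner B has taken up 0.05 e of charge at the transition state. How far has each new bond travelled? C4-C2 has covered 28% of the way to its product bond order at the transition state, and N3-C8 has covered 24% of the way to its product bond order. The two forming bonds have made 26% of their change in bond order on average. C4-C2 and N3-C8 are about equally far along at the transition state. Where on the path does this place the saddle point? The blind forecast that the transition state would be central does not hold: the transition state is early.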